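The forecaster could see the structures, the bonds that change, the level and the medium, and it could see no number of the calculation. Here is what it had in front of it: `C[C:3]([CH:2]=O)=[CH2:1]>>C[C:3](=[C:2]=O)[CH3:1]`. H2 sits on C2, the carbon of the aldehyde group, and C1 is the methylene end of the double bond. C3 stands between them and carries the methyl group. C1-H2 forms and C2-H2 breaks, while C3-C2 rises to a double bond and C3-C1 drops to a single bond. At the transition state the reacting atoms form a ring of four atoms.

From these structures, what can be inferred about the cost of moving H2 across C3? The forecaster pictured a tight four-centred passage for the hydrogen. It reasoned that H2 could not keep good overlap with C2 and C1 at once, and it expected a barrier set by that poor overlap. The forecaster judged that hydrogen shifts of this type should keep nearly equal partial bonds to both carbons, so it expected a central transition state. It expected the two carbon-hydrogen distances to lie close together, with C2-H2 the shorter because the hydrogen should not yet have left C2 entirely.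

What has to be known first is whether a single barrier is at stake at all. The path has a single stage. An energy needs its terms before it means anything: energies are given in electronic energy at M06-2X/def2-TZVP//B3LYP-D3(BJ)/def2-SVP in the gas phase, unless something else is named, and a barrier is counted from the minimum at the reactant end of the path. And how far does the height depend on the method chosen? Keeping the structures of the saddle point and of the minima on both sides as B3LYP-D3(BJ)/def2-SVP gave them, the barrier in electronic energy above the minimum at the reactant end of the path in the gas phase is 71.6 kcal/mol at B3LYP-D3(BJ)/def2-SVP, 74.4 kcal/mol at ωB97M-V/def2-TZVP and 75.8 kcal/mol at M06-2X/def2-TZVP. The blind forecast of 78.0 kcal/mol for the barrier in electronic energy above the minimum at the reactant end of the path at M06-2X/def2-TZVP//B3LYP-D3(BJ)/def2-SVP in the gas phase lies 2.2 kcal/mol over the calculated value. What of the balance between the two ends of the path? The calculation arrives at a reaction energy in electronic energy between the minima at the two ends of the path at M06-2X/def2-TZVP//B3LYP-D3(BJ)/def2-SVP in the gas phase that comes to 1.9 kcal/mol.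

Now the geometry, and the bond that breaks comes up for inspection. Where does H2 stand relative to C2? The path opens with C2-H2 measuring 1.12 Å at the reactant end of the path, and then comes C2-H2 measuring 1.40 Å at the transition state. The forecast of 1.39 Å for C2-H2 is 0.01 Å shorter than the calculated value and counts as a hit. The same question goes to the receiving carbon. Working back from the other end, the calculation has C1-H2 measuring 1.10 Å at the product end of the path, and then C1-H2 measuring 1.54 Å at the transition state. The forecast of 1.43 Å for C1-H2 is 0.11 Å shorter than the calculated value.

A length tells where atoms stand, and a sceptic still has to ask how far each bond has changed and what the charges do. Those need their measures: bond orders are Wiberg bond orders in the IAO basis and charges are IAO charges, at B3LYP-D3(BJ)/def2-SVP. Does H2 carry charge across? The calculation puts 0.08 e on H2 at the reactant end of the path, and then 0.06 e on H2 at the transition state. On C2 the path has 0.25 e on C2 at the reactant end of the path, and then 0.28 e on C2 at the transition state. On C1 the same two points bring -0.26 e on C1 at the reactant end of the path and -0.22 e on C1 at the transition state.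

Next come the bond orders, which speak to the look of the transition state. The bonds to H2 stand at a C1-H2 bond order of 0.41 and a C2-H2 bond order of 0.46. The carbon frame, for its part, shows a C3-C2 bond order of 1.41 and a C3-C1 bond order of 1.31. Do the making and the breaking come apart along the path? Along the path C2-H2 and C1-H2 change together. How far has each travelled? C1-H2 has covered 43% of the way to its product bond order at the transition state, and C2-H2 has covered 49% of the way to its product bond order. On average the two forming and breaking bonds stand at 46% of their change in bond order. The blind forecast that the transition state would be central holds: this is a central transition state.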